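`CC(C)(C)O/[C:6]([CH:7]=[CH2:10])=[CH:9]/[CH:11]=[CH:2]\[CH3:4]>>CC(C)(C)O[C:6](=[CH:7]/[CH3:10])/[CH:9]=[CH:11]\[CH:2]=[CH2:4]`

`CC/[C:6]([CH:7]=[CH2:10])=[CH:9]/[CH:11]=[CH:2]\[CH3:4]>>CC[C:6](=[CH:7]/[CH3:10])/[CH:9]=[CH:11]\[CH:2]=[CH2:4]`

The pair shown is made of two reactions of a single class: from left to right as drawn, a [1,7]-sigmatropic hydrogen shift each time.

The single change between the two structures is the group on C6: the tert-butoxy member carries a tert-butoxy group there, bound through its oxygen, and the ethyl member carries an ethyl group, bound through its methylene carbon. On the left-hand side of each reaction stands an open triene chain of seven carbons, in the order C10, C7, C6, C9, C11, C2, C4, with C10 as its methylene end and C4 as its methyl end, which carries H4. On the right-hand side the same chain has C10 as its methyl end, carrying H4, and C4 as its methylene end. In both members the H4-C10 bond forms and the H4-C4 bond is lost. C4-C2, C11-C9 and C6-C7 each rise to a double bond. C2-C11, C9-C6 and C7-C10 each drop to a single bond. The changed group sits on C6 on both sides, and C6 is itself an atom whose bonds change, joined to C7 and C9. Counted along the chain, C6 stands two bonds from C10 and four bonds from C4.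

One definition serves both members: right-hand side less left-hand side, taken between the reactant and the product, each at its lowest located minimum; the four reaction energies are computed at B3LYP-D3(BJ)/def2-SVP for the gas phase; which member has the lower, that is the more negative, reaction energy is said only for differences above 1.0 kcal/mol; structures are not part of the comparison: reactants and products are those of B3LYP-D3(BJ)/def2-SVP, and so are the harmonic frequencies; in the free energies the temperature is 298.15 K and each molecule is an ideal gas at 1 atm. The tert-butoxy member's reaction energy in electronic energy amounts to 0.9 kcal/mol, the ethyl member's to 2.6 kcal/mol; the tert-butoxy member's reaction energy is the lower of the two, by 1.7 kcal/mol. The reaction energies in free energy are 1.5 kcal/mol (the tert-butoxy member) and 2.7 kcal/mol (the ethyl member), so that the tert-butoxy member lies 1.2 kcal/mol lower. The ethyl member's reaction energy less the tert-butoxy member's equals the energy of an exchange on paper, in which the ethyl member's reaction runs forwards and the tert-butoxy member's backwards. As the kind of energy changes, the tert-butoxy member's reaction energy shifts by +0.6 kcal/mol, the ethyl member's by +0.1 kcal/mol; with its sign, the difference is +1.7 kcal/mol before and +1.2 kcal/mol after the change, 0.5 kcal/mol apart. In this class, where 140 pairs of 63 reactions are counted, a reaction energy shifts by 0.3 kcal/mol in the median, a difference by 0.5 kcal/mol (sizes only); eight in ten differences change by 0.8 kcal/mol at most; for the 90 pairs that can be ranked in electronic energy, the ranking in free energy is the same in 80, reversed in none and too close to call in 10; this pair is part of that count. If the pair is a new one of this class, no correction is applied: the difference in electronic energy is taken over in free energy, and eight times out of ten that misses by 0.8 kcal/mol or less; of the 90 ranked pairs the ranking survives in 80; for a single reaction energy the median shift, 0.3 kcal/mol, is not above the 0.5 kcal/mol by which a difference changes; agreement between the two settings is counted; the accuracy of the harmonic treatment is a separate matter. Carried over unchanged, this pair's difference would be off by 0.5 kcal/mol, within the 0.8 kcal/mol allowed; and the tert-butoxy member keeps the lower reaction energy from electronic energy to free energy.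

How often such an estimate holds was counted on some computed cases of the class; for further cases it may hold less often.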